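What sits on the reacting atoms, before anyone says what they do? Start from one member as drawn, `[N-:7]=[N+:4]=[O:2].CCOC(=O)[C:3]1=[CH:5]CCCC1>>CCOC(=O)[C@:3]12CCCC[C@H:5]1[O:2][N:4]=[N:7]2`. The small molecule `[N-:7]=[N+:4]=[O:2]` is the same in all seven members, with O2 at one end, N7 at the other and N4 in the middle. The other partner is a cyclohexene whose double bond runs between C3 and C5. C5 carries one hydrogen and a ring methylene. C3 carries a ring methylene and the group that varies. Two bonds form, O2-C5 and N7-C3, and the reacting atoms make a ring of five atoms at the transition state. C5-C3 drops to a single bond, and O2-N4 drops to a single bond too. The drawn product has a new ring that shares C3 and C5 with the six-membered ring.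

That leaves one place to look at, the group on C3, which stands directly on an atom that takes up a new bond to N7. C5 bears no group of its own in any member. Which atom touches C3, then? In `CCOC(=O)[C:3]1=[CH:5]CCCC1` it is the carbonyl carbon of the ethoxycarbonyl group. In `CC(=O)OC[C:3]1=[CH:5]CCCC1` it is a methylene, and the ester oxygen of the acetoxymethyl group stands on that methylene. In `CC(C)O[C:3]1=[CH:5]CCCC1` it is the oxygen of the isopropoxy group. In `CC[C:3]1=[CH:5]CCCC1` and `CCC[C:3]1=[CH:5]CCCC1` it is the methylene of a plain chain, ethyl and propyl, which differ by one methylene. In `[CH:5]1=[C:3](C2CCC2)CCCC1` it is the ring carbon of the cyclobutyl group that carries one hydrogen, and in `[CH:5]1=[C:3](C2OCCO2)CCCC1` it is the carbon of the 1,3-dioxolan-2-yl group that lies between two ring oxygens. As drawn, the seven fall into three sets: an oxygen on C3 for the isopropoxy member, a carbonyl carbon on C3 for the ethoxycarbonyl member, and a saturated carbon on C3 for the other five, with oxygen on that carbon in the acetoxymethyl and 1,3-dioxolan-2-yl members.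

What might these differences do to the barrier? The forecaster reasoned that the barrier would depend mainly on how easily the alkene would give up electron density. It also expected a smaller penalty for anything that would hinder approach at C3 and for any conjugation that would have to be broken. The forecaster expected that the isopropoxy group would feed its lone pair into the double bond and would give the lowest barrier of the seven. The forecaster reasoned that ethyl and propyl would be weak donors of close effect, and that propyl would have a slight edge through its extra chain. The forecaster judged that cyclobutyl would come a little above these two, because it would be branched at the atom joined to C3. The forecaster thought that the acetoxymethyl group would withdraw density through its one ester oxygen, and that the two oxygens of the 1,3-dioxolan-2-yl group would withdraw more and would take up room at C3. The acetoxymethyl member should therefore come just below the 1,3-dioxolan-2-yl member. The forecaster argued that the ethoxycarbonyl member would have the highest barrier, because its conjugation with the double bond would lower the alkene's occupied orbital and would have to be partly given up at the transition state.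

Every step of that ladder needs a number behind it. On what scale do the numbers stand? Unless something else is named, barriers are counted from the separated molecules and given in electronic energy, in the gas phase, at ωB97M-V/def2-TZVP//B3LYP-D3(BJ)/def2-SVP.

Now the seven barriers, one against the other. The blind forecast that the barriers would rise in the order the isopropoxy member, the propyl member, the ethyl member, the cyclobutyl member, the acetoxymethyl member, the 1,3-dioxolan-2-yl member and the ethoxycarbonyl member does not hold: in rising order of the barrier in electronic energy above the separated molecules at ωB97M-V/def2-TZVP//B3LYP-D3(BJ)/def2-SVP in the gas phase: the 1,3-dioxolan-2-yl member, 29.1 kcal/mol, and the acetoxymethyl member, 29.2 kcal/mol, and the cyclobutyl member, 29.5 kcal/mol, and the ethoxycarbonyl member, 29.6 kcal/mol, and the propyl member, 29.6 kcal/mol, and the ethyl member, 29.7 kcal/mol, about the same; the isopropoxy member, 33.7 kcal/mol.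

How wide is the whole spread? The series covers a range of 4.6 kcal/mol between the lowest and the highest value of the barrier in electronic energy above the separated molecules at ωB97M-V/def2-TZVP//B3LYP-D3(BJ)/def2-SVP in the gas phase in the series. Does that width depend on the method used for the energies? The level of the structures themselves yields a range of 4.6 kcal/mol between the lowest and the highest value of the barrier in electronic energy above the separated molecules at B3LYP-D3(BJ)/def2-SVP in the gas phase in the series.

A barrier is one number, and a sceptic asks what else changes from member to member, one quantity at a time. Is the reaction energy the quantity that moves with the barrier? In rising order of the reaction energy in electronic energy between the separate, relaxed molecules of the two sides at ωB97M-V/def2-TZVP//B3LYP-D3(BJ)/def2-SVP in the gas phase: the cyclobutyl member, -14.1 kcal/mol, and the 1,3-dioxolan-2-yl member, -13.6 kcal/mol, and the ethyl member, -13.3 kcal/mol, and the acetoxymethyl member, -13.2 kcal/mol, and the propyl member, -13.2 kcal/mol, about the same; the isopropoxy member, -11.2 kcal/mol; the ethoxycarbonyl member, -8.2 kcal/mol.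

Next, where on the path does the saddle point stand? The measure used for that needs a definition: by bond order is meant the Wiberg bond order in the IAO basis, at B3LYP-D3(BJ)/def2-SVP. The transition state is central in all seven members. How can that be put in figures? The two forming bonds have made 43% of their change in bond order on average at the transition state of the ethoxycarbonyl member, and the two forming bonds have made 41% of their change in bond order on average at the transition state of the isopropoxy member. Two other members come in here: the two forming bonds have made 40% of their change in bond order on average at the transition state of the 1,3-dioxolan-2-yl member, and the two forming bonds have made 41% of their change in bond order on average at the transition state of the ethyl member.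

A share of bond order is an average, though. What of the two distances taken singly? The optimised structures show lengths of 1.98 Å for O2-C5 and 2.06 Å for N7-C3 at the transition state of the ethoxycarbonyl member, lengths of 2.10 Å for O2-C5 and 2.02 Å for N7-C3 at the transition state of the acetoxymethyl member and lengths of 2.05 Å for O2-C5 and 2.06 Å for N7-C3 at the transition state of the isopropoxy member. The three hydrocarbon groups on C3 give lengths of 2.11 Å for O2-C5 and 2.00 Å for N7-C3 at the transition state of the ethyl member, lengths of 2.10 Å for O2-C5 and 2.00 Å for N7-C3 at the transition state of the propyl member and lengths of 2.11 Å for O2-C5 and 2.01 Å for N7-C3 at the transition state of the cyclobutyl member. The remaining group gives lengths of 2.08 Å for O2-C5 and 2.04 Å for N7-C3 at the transition state of the 1,3-dioxolan-2-yl member.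

How evenly do the two forming bonds change in each member? One number per member answers that, and the calculation yields a synchronicity of 0.99 at the transition state of the ethoxycarbonyl member and a synchronicity of 0.94 at the transition state of the isopropoxy member. Beside them stand a synchronicity of 0.91 at the transition state of the 1,3-dioxolan-2-yl member and a synchronicity of 0.89 at the transition state of the acetoxymethyl member. Then come a synchronicity of 0.88 at the transition state of the cyclobutyl member, a synchronicity of 0.87 at the transition state of the ethyl member and a synchronicity of 0.87 at the transition state of the propyl member.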